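The reaction in this case is `Clc1ccc([C:8]2=[CH:6][C@H:5]3O[C@@H:2]2[CH:4]=[CH:1]3)cc1>>Clc1ccc([C:8]#[CH:6])cc1.o1[cH:5][cH:1][cH:4][cH:2]1`. The structure on the left is a bicyclic ether: six carbons, C1, C2, C4, C5, C6 and C8, form a six-membered ring, and one oxygen links C2 to C5 across that ring. C2 and C5 are the bridgeheads, each with one hydrogen. The ring holds two double bonds, C1-C4 and C8-C6. C1 and C4 carry hydrogen alone, with C1 attached to C5 and C4 attached to C2. On the other double bond the two ends differ: C6 carries a hydrogen and is attached to C5, whereas C8 carries the one substituent of the bicycle, a para-chlorophenyl group, and is attached to C2. The chlorine stands para to C8, and no bond of that aryl ring changes across the arrow.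

The right-hand side holds two molecules. One is furan, whose five ring atoms are the oxygen, C2, C4, C1 and C5. These five atoms already form a five-membered ring in the bicycle, and the oxygen keeps its two bonds on both sides of the arrow. The other is the terminal alkyne, in which C8 keeps the para-chlorophenyl group and C6 keeps its hydrogen. Two bonds must therefore break, C5-C6 and C2-C8, and these are the two links between the C8-C6 unit and the furan ring atoms. No new bond forms anywhere. The remaining changes are changes of order: C5-C1 and C4-C2 gain double-bond character, C1-C4 drops to a single bond, and C8-C6 becomes a triple bond. The substituted carbon C8 thus stands at one of the two breaking bonds, and C6 at the other. The drawings fix the two ends of the step and leave open how the two cleavages are timed.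

No structure was relaxed in a solvent: each number there rests on single points at the gas-phase geometries and is set against the gas phase; energies are electronic, at B3LYP-D3(BJ)/def2-SVP, the barrier counted from the minimum at the reactant end of the path; 0.5 kcal/mol or less counts as about the same. In the calculation, the cleavage of C5-C6 and C2-C8 has a barrier of 35.3 kcal/mol in the gas phase. In acetonitrile the conductor-like model raises the barrier by 1.0 kcal/mol and SMD raises it by 1.3 kcal/mol. In toluene the conductor-like model raises the barrier by 0.5 kcal/mol and SMD raises it by 0.9 kcal/mol: the first counts as about the same as in the gas phase. In the conductor-like model the barrier comes out about the same in acetonitrile and in toluene: 0.5 kcal/mol apart. By charge is meant the IAO charge. The labelled atoms are the ring carbons C1, C2, C4, C5, C6 and C8 as drawn, at which C5-C6 and C2-C8 break and C5-C1, C4-C2, C8-C6 and C1-C4 change their order. Signs aside, the labelled atoms bear 0.11 e more charge at the transition state than at the reactant end of the path. Of every 100 steps computed alike whose labelled atoms bear over 0.10 e more charge, signs aside, at the transition state, acetonitrile in the conductor-like model lowers the barrier in 62, leaves it about the same in 21 and raises it in 17: this step is one of the 17 with the higher barrier; in SMD acetonitrile raises this step's barrier.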